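`CC/[CH:4]=[CH:8]/[C:2](C)=[CH2:1].N#C/[CH:5]=[CH:6]/Cl`

Two new carbon-carbon bonds have to be made, and two pairings of atoms can make them: C1-C5 and C4-C6 form on two of the paths, C1-C6 and C4-C5 on the other two. In every case C5-C6 drops to a single bond, C1-C2 and C8-C4 drop to single bonds, and C2-C8 rises to a double bond. No bond is broken outright. In the diene `CC/[CH:4]=[CH:8]/[C:2](C)=[CH2:1]`, C1 is the methylene end, C2 carries the methyl group and C4 carries the ethyl group. In the alkene `N#C/[CH:5]=[CH:6]/Cl`, C5 carries the cyano group and C6 the chlorine.

The fork has two branches at each pairing. Path 1, `CC/[CH:4]=[CH:8]/[C:2](C)=[CH2:1].N#C/[CH:5]=[CH:6]/Cl>>CC[C@@H:4]1[CH:8]=[C:2](C)[CH2:1][C@H:5](C#N)[C@H:6]1Cl`, goes by the endo shape and leads to `CC[C@@H:4]1[CH:8]=[C:2](C)[CH2:1][C@H:5](C#N)[C@H:6]1Cl`. Path 2 makes the same bonds by the exo shape and leads to `CC[C@H:4]1[CH:8]=[C:2](C)[CH2:1][C@H:5](C#N)[C@H:6]1Cl`. Path 4 joins C1 to C6 by the exo shape and leads to `CC[C@@H:4]1[CH:8]=[C:2](C)[CH2:1][C@H:6](Cl)[C@H:5]1C#N`, and path 3 makes those same bonds by the endo shape and leads to `CC[C@H:4]1[CH:8]=[C:2](C)[CH2:1][C@H:6](Cl)[C@H:5]1C#N`. Within each pair the two products differ in the configuration at C4 as drawn. In all four paths the reacting atoms form a ring of six atoms at the transition state. How far has each new bond come at that point? How high is each barrier? Do the four paths separate at all?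

For the progress of the bonds, bond orders are Wiberg bond orders in the IAO basis, at B3LYP-D3(BJ)/def2-SVP. Take path 1, where C1-C5 has made 34% of its change in bond order at the transition state of path 1, and C4-C6 has made 37% of its change in bond order. Path 4 pairs the atoms the other way, and here C1-C6 has made 45% of its change in bond order at the transition state of path 4, and C4-C5 has made 26% of its change in bond order. Path 2 keeps the pairing of path 1 with the exo shape: C1-C5 has made 32% of its change in bond order at the transition state of path 2, and C4-C6 has made 39% of its change in bond order. Path 3 keeps the pairing of path 4 with the endo shape: C1-C6 has made 44% of its change in bond order at the transition state of path 3, and C4-C5 has made 26% of its change in bond order.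

Now the barriers. Energies are given in electronic energy at ωB97M-V/def2-TZVP//B3LYP-D3(BJ)/def2-SVP in the gas phase, unless something else is named, and a barrier is counted from the separated molecules. In the calculation, the endo route that joins C1 to C5 has a barrier of 18.8 kcal/mol in electronic energy above the separated molecules at ωB97M-V/def2-TZVP//B3LYP-D3(BJ)/def2-SVP in the gas phase on path 1. The exo route that joins C1 to C6 has a barrier of 18.0 kcal/mol in electronic energy above the separated molecules at ωB97M-V/def2-TZVP//B3LYP-D3(BJ)/def2-SVP in the gas phase on path 4. The computed exo route that joins C1 to C5 comes to a barrier of 19.5 kcal/mol in electronic energy above the separated molecules at ωB97M-V/def2-TZVP//B3LYP-D3(BJ)/def2-SVP in the gas phase on path 2. The endo route that joins C1 to C6 shows a barrier of 19.0 kcal/mol in electronic energy above the separated molecules at ωB97M-V/def2-TZVP//B3LYP-D3(BJ)/def2-SVP in the gas phase on path 3.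

Set side by side, the barrier in electronic energy above the separated molecules at ωB97M-V/def2-TZVP//B3LYP-D3(BJ)/def2-SVP in the gas phase of path 1 and that of path 4 lie 0.8 kcal/mol apart, which counts as about the same. Path 4 and path 1 lie too close to name a winner. Path 3 stands beside path 4 as well: the barrier in electronic energy above the separated molecules at ωB97M-V/def2-TZVP//B3LYP-D3(BJ)/def2-SVP in the gas phase on path 4, 18.0 kcal/mol, and that on path 3, 19.0 kcal/mol, are about the same. Path 2 is set against path 4 in one comparison: going from path 4 to path 2 raises the barrier in electronic energy above the separated molecules at ωB97M-V/def2-TZVP//B3LYP-D3(BJ)/def2-SVP in the gas phase by 1.5 kcal/mol, from 18.0 kcal/mol to 19.5 kcal/mol. Across the four paths, the calculation finds a range of 1.5 kcal/mol between the lowest and the highest value of the barrier in electronic energy above the separated molecules at ωB97M-V/def2-TZVP//B3LYP-D3(BJ)/def2-SVP in the gas phase in the series.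

What sets the transition states apart? One question is how evenly the two new bonds share the change. In rising order of the synchronicity at the transition state: path 4, 0.74, and path 3, 0.75, about the same; path 2, 0.90; path 1, 0.96. Two of the paths can be read bond by bond: at the transition state of path 4, C4-C5 is less advanced than C1-C6. C4-C6 and C1-C5 are about equally far along at the transition state of path 1.

Where do the transition states stand along the path? The transition state is early in all four paths. For the two paths named just now, on average the two forming bonds stand at 35% of their change in bond order at the transition state of path 1, and on average the two forming bonds stand at 35% of their change in bond order at the transition state of path 4. The remaining two read the same way: on average the two forming bonds stand at 35% of their change in bond order at the transition state of path 2, and on average the two forming bonds stand at 35% of their change in bond order at the transition state of path 3.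

What remains is the energy of the four products relative to the separate starting molecules. In rising order of the reaction energy in electronic energy between the separate, relaxed molecules of the two sides at ωB97M-V/def2-TZVP//B3LYP-D3(BJ)/def2-SVP in the gas phase: path 3, -49.2 kcal/mol, and path 4, -48.9 kcal/mol, and path 1, -48.7 kcal/mol, and path 2, -48.7 kcal/mol, about the same.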